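The opening thought on seeing `CC=[C:9]=[O:8].C[C:4](Cl)=[C:2]=O>>C/C=[C:9]1/[O:8][C:2](=O)[C@:4]1(C)Cl` concerns how two ketene units can pair up. As drawn, from left to right, this step is a [2+2] cycloaddition of two ketenes to a 4-alkylidene beta-lactone (the diketene type). Partner A is `CC=[C:9]=[O:8]`, which bears O8 and C9, and partner B is `C[C:4](Cl)=[C:2]=O`, which bears C2 and C4. The product as drawn holds a four-membered ring. The new bonds are C4-C9 and C2-O8, and the ring closes through them.

The forecaster reasoned that C9 would be the electrophilic site of partner A. It reasoned that O8 would be the nucleophilic site of that partner. The forecaster expected C4 of partner B to be the nucleophilic site and C2 to be the electrophilic one. Each new bond should therefore pair a nucleophilic atom with an electrophilic atom. The forecaster pictured the carbon-carbon bond leading the way. The terminal carbon of a ketene was thought to be the softest and most nucleophilic site. The central carbon of the other ketene was thought to be the most exposed electrophile. C4-C9 should therefore tighten first and be fairly short at the saddle point. The oxygen of partner A was thought to be a weaker nucleophile. O8 should swing in toward C2 late, so C2-O8 should still be long at that point.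

The forecaster judged that the chlorine on C4 would dampen the nucleophilicity of that carbon. It judged that the methyl groups on both partners would encumber the forming C4-C9 contact. These two effects should push the barrier above what two unsubstituted ketenes would need. The forecaster reasoned that a four-center process of this kind would be demanding. The forecaster pictured one bond as advanced and the other as only beginning. It pictured the ring as still distant from its final geometry. The forecaster concluded that the transition state would sit in the middle of the path.

Geometry comes first. The calculation shows C4-C9 measuring 1.98 Å at the transition state, and the forecast of 2.02 Å for C4-C9 was 0.04 Å too long, which counts as a hit. The optimised structure has C2-O8 measuring 2.18 Å. The forecast of 2.35 Å for C2-O8 was 0.17 Å too long. The finished ring has C4-C9 measuring 1.51 Å at the product end of the path and C2-O8 measuring 1.38 Å.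

Next comes the height of the climb. Barriers are counted from the complex of the two partners; unless something else is named they are given in electronic energy, in the gas phase, at B3LYP-D3(BJ)/def2-TZVP//B3LYP-D3(BJ)/def2-SVP. Keeping the structures of the saddle point and of the minima on both sides as B3LYP-D3(BJ)/def2-SVP gave them, the barrier in electronic energy above the complex of the two partners in the gas phase is 25.1 kcal/mol at B3LYP-D3(BJ)/def2-SVP, 26.3 kcal/mol at M06-2X/6-31G(d), 28.5 kcal/mol at ωB97X-D/6-311+G(d,p), 28.7 kcal/mol at ωB97X-D/def2-TZVP and 26.4 kcal/mol at B3LYP-D3(BJ)/def2-TZVP. The blind forecast of 28.0 kcal/mol for the barrier in electronic energy above the complex of the two partners at B3LYP-D3(BJ)/def2-TZVP//B3LYP-D3(BJ)/def2-SVP in the gas phase was 1.6 kcal/mol too high, which counts as a hit. Across the whole step the calculation has a -25.2 kcal/mol reaction energy in electronic energy between the minima at the two ends of the path at B3LYP-D3(BJ)/def2-TZVP//B3LYP-D3(BJ)/def2-SVP in the gas phase. The path has a single stage. On the frontier orbitals of the two partners, the gap from the HOMO of partner A to the LUMO of partner B at B3LYP-D3(BJ)/def2-SVP, 4.3 eV, is smaller than the gap from the HOMO of partner B to the LUMO of partner A at B3LYP-D3(BJ)/def2-SVP, 5.2 eV.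

How far have the bonds come along the path? The charges are IAO charges and the bond orders are of Wiberg's kind, in the IAO basis, at B3LYP-D3(BJ)/def2-SVP. At C4 the calculation has a charge of -0.19 e on C4 at the reactant end of the path, and next comes a charge of -0.11 e on C4 at the transition state. At C9 there is a charge of 0.41 e on C9 at the reactant end of the path, and next comes a charge of 0.31 e on C9 at the transition state. The atoms of the second new bond carry a charge of 0.40 e on C2 at the reactant end of the path and a charge of -0.30 e on O8. From these the path goes on to a charge of 0.51 e on C2 at the transition state and a charge of -0.44 e on O8. The two new bonds show a C4-C9 bond order of 0.41 and a C2-O8 bond order of 0.18. The two bonds drawn double in the partners show a C4-C2 bond order of 1.29 and a C9-O8 bond order of 1.52. C4-C9 stands at 42% of its change in bond order, and C2-O8 stands at 18% of its change in bond order. On average the two forming bonds stand at 30% of their change in bond order. The blind forecast that the transition state would be central does not hold: this is an early transition state. With the geometries unchanged, a better level, ωB97M-V/def2-TZVP, gives this step a reaction energy of -32.2 kcal/mol.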